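The question is how the open chain in `Fc1ccc(/[N:4]=[CH:9]/[C:2](C(F)(F)F)=[N+:1]=[N-:8])cc1>>Fc1ccc(-[n:4]2[n:8][n:1][c:2](C(F)(F)F)[cH:9]2)cc1` closes, how high its barrier stands and what its transition state looks like.

On seeing the structures the forecaster thought that the lone pair on the imine nitrogen N4 would reach across the chain and bond to the terminal diazo nitrogen N8.

The drawing gives the atoms for that thought. In the reactant N4 carries the fluorophenyl ring and stands double-bonded to C9. C9 bears one hydrogen and is joined to C2. C2 carries the trifluoromethyl group and a double bond to N1. N1 bears the formal positive charge, and N8 at the end of the chain bears the formal negative charge. The one new bond as drawn is N4-N8, and no bond is drawn as breaking. The product is a five-membered ring of three nitrogens and two carbons, with the fluorophenyl ring on one ring nitrogen and the trifluoromethyl group on one ring carbon.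

As drawn, from left to right, this step is a ring closure of an alpha-diazoimine to a 1,2,3-triazole.

The forecaster reasoned that no bond would break and that the electrons would simply reorganise over N4, C9, C2, N1 and N8. It assumed that the turn about C9-C2 needed to bring N4 near N8 would cost little. The forecaster concluded that the barrier would be set at the transition state for bond formation. The trifluoromethyl group on C2 was thought to make N8 more willing to accept the incoming lone pair. The forecaster argued that the same group would ease the path toward the ring by favouring a carbanionic C2. The para fluorine should leave the lone pair on N4 a little less available. The forecaster judged that conjugation with the aryl ring would be partly given up in the product at a small cost. The forecaster thought that closing the triazole would be the overwhelming driving force and would make the step strongly exothermic. It reasoned that such a closure should reach its transition state with the forming bond still long. The forecaster guessed a value for the barrier from these effects. It expected N4-N8 at the transition state to lie roughly midway between a nonbonded contact and the finished ring bond. It concluded that the transition state would be central.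

Now the calculation. For the energies, the setting, unless another is named: electronic energy, ωB97M-V/def2-TZVP//B3LYP-D3(BJ)/def2-SVP, the gas phase, with a barrier measured from the reactant at its lowest located minimum. Between the two ends of the path the calculation finds a -24.2 kcal/mol reaction energy between the reactant and the product, each at its lowest located minimum, in electronic energy at ωB97M-V/def2-TZVP//B3LYP-D3(BJ)/def2-SVP in the gas phase.

How much does a surrounding medium move the climb? The barrier, counted from the reactant at its lowest located minimum, moves by 0.4 kcal/mol on the way from the gas phase into the SMD (solvation model based on density) continuum model of toluene, at B3LYP-D3(BJ)/def2-SVP, in electronic energy: the two values count as about the same. The barrier, counted from the reactant at its lowest located minimum, moves by 0.3 kcal/mol on the way from the gas phase into the SMD (solvation model based on density) continuum model of acetonitrile, at B3LYP-D3(BJ)/def2-SVP, in electronic energy: the two values count as about the same.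

How high is the barrier itself? On the geometries optimised at B3LYP-D3(BJ)/def2-SVP, the saddle point's and those of the minima on both sides, the barrier in electronic energy above the reactant at its lowest located minimum in the gas phase comes to 5.9 kcal/mol at B3LYP-D3(BJ)/def2-SVP, 10.0 kcal/mol at M06-2X/6-311+G(d,p), 10.5 kcal/mol at M06-2X/def2-TZVP, 8.3 kcal/mol at ωB97X-D/6-311+G(d,p) and 8.5 kcal/mol at ωB97M-V/def2-TZVP. The blind forecast of 15.0 kcal/mol for the barrier in electronic energy above the reactant at its lowest located minimum at ωB97M-V/def2-TZVP//B3LYP-D3(BJ)/def2-SVP in the gas phase came out 6.5 kcal/mol too high.

The next question is the new bond at the saddle point. The finished triazole has N4-N8 measuring 1.36 Å at the product end of the path, and the saddle point has N4-N8 measuring 2.33 Å at the transition state. The forecast of 2.05 Å for N4-N8 came out 0.28 Å too short.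

The state of the bonds comes next, and by bond order is meant the Wiberg bond order in the IAO basis, by charge the IAO charge, at B3LYP-D3(BJ)/def2-SVP. The new bond stands at an N4-N8 bond order of 0.28 at the transition state, and N4-N8 has covered 19% of the way to its product bond order. Along the chain the saddle point has a C9-C2 bond order of 1.18, an N4-C9 bond order of 1.69 and an N1-N8 bond order of 2.27.

On the two atoms of the new bond, N4 carries -0.29 e on N4 at the reactant end of the path and then -0.25 e on N4 at the transition state. Its partner N8 carries -0.03 e on N8 at the reactant end of the path and then -0.01 e on N8 at the transition state.

As for the place of the saddle point on the path, the blind forecast that the transition state would be central does not hold: the saddle point is early.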